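The formyl member: `F[C:9]F.C[C:7](C)=[CH:5]C=O>>C[C:7]1(C)[C:9](F)(F)[C@H:5]1C=O`

The trimethylsilyl member: `F[C:9]F.C[Si](C)(C)[CH:5]=[C:7](C)C>>C[Si](C)(C)[C@@H:5]1[C:9](F)(F)[C:7]1(C)C`

Read from left to right, both reactions drawn here are of one class: each is an addition of a singlet carbene to an alkene (cyclopropanation).

Both reactions share one partner and one reacting core. The partner is difluorocarbene, `F[C:9]F`, a carbon atom, C9, that carries two fluorine atoms and bonds to nothing else. The alkene in each case has a carbon-carbon double bond, C7-C5, with two methyl groups on C7 and one hydrogen on C5. In both reactions C9 attaches to the two alkene carbons: the bonds C9-C7 and C9-C5 form, and C7-C5 drops to a single bond. No bond breaks, and neither molecule loses an atom. The one change lies in the remaining substituent on C5, an atom that takes up a new bond to C9. In the formyl member this substituent is an aldehyde group, joined through its carbonyl carbon, and the alkene is an enal. In the trimethylsilyl member it is a silicon atom carrying three methyl groups, joined directly to C5, and the alkene is a vinylsilane. Each product is a difluorocyclopropane, a three-membered ring of C5, C7 and C9, with two fluorine atoms on C9, two methyl groups on C7, and on C5 a hydrogen beside the formyl or the trimethylsilyl group.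

No lower barrier is named where the two lie within 1.0 kcal/mol; a barrier means, for both members, the height above the separated molecules; the barriers are given in electronic energy, in the gas phase; no structure is optimised anew for either level: the geometries are those of B3LYP-D3(BJ)/def2-SVP.

At M06-2X/def2-TZVP one finds a barrier of 6.2 kcal/mol for the formyl member and of 2.5 kcal/mol for the trimethylsilyl member; the gap is 3.7 kcal/mol, and the lower barrier is the trimethylsilyl member's.

The barriers at ωB97M-V/def2-TZVP are 8.2 kcal/mol for the formyl member and 4.9 kcal/mol for the trimethylsilyl member: the trimethylsilyl member has the lower barrier, by 3.3 kcal/mol.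

The change from M06-2X/def2-TZVP to ωB97M-V/def2-TZVP moves the formyl member's barrier by +2.0 kcal/mol and the trimethylsilyl member's by +2.4 kcal/mol; taken as the trimethylsilyl member's barrier less the formyl member's, the gap is -3.7 kcal/mol at M06-2X/def2-TZVP and -3.3 kcal/mol at ωB97M-V/def2-TZVP, a move of 0.4 kcal/mol.

Over 106 counted pairs, made of 76 reactions of this class, by size, the median move is 2.3 kcal/mol for a barrier and 0.1 kcal/mol for a gap, and eight gaps of ten move by 0.2 kcal/mol or less; counted over the 76 pairs whose gap is called at M06-2X/def2-TZVP: the same order at ωB97M-V/def2-TZVP in 71, the other order in none, too close to call in 5; this pair is one of those counted.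

When a further pair of the class is taken up, the gap at ωB97M-V/def2-TZVP is usually found within 0.2 kcal/mol of the gap at M06-2X/def2-TZVP; against a gap's 0.1 kcal/mol, a barrier's own median move is 2.3 kcal/mol: twice as much or more; these numbers leave aside how near either level comes to the truth.

With 0.4 kcal/mol, the move of this pair's gap lies beyond the allowance of 0.2 kcal/mol; and the order stands: the lower barrier is the trimethylsilyl member's at M06-2X/def2-TZVP and at ωB97M-V/def2-TZVP.

How often such an estimate holds was counted on some computed cases of the class; for further cases it may hold less often.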